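At the saddle point of `N#CC/[CH:7]=[CH:3]/[CH2:8][SiH3:1]>>N#CC[C@H:7]([CH:3]=[CH2:8])[SiH3:1]`, where does Si1 stand between C8 and C7?

As drawn, from left to right, this step is a 1,3-silyl shift of an allylsilane.

Start with the drawing. Si1 carries three hydrogens and is bonded to C8, a methylene end, while C7 bears the side chain with the cyano group. Between them lies C3, joined to C7 by the double bond. Si1-C8 breaks and Si1-C7 forms, C3-C7 drops to a single bond, and C8-C3 rises to a double bond. C7 ends up with four different groups. What has to be known? How long the two silicon-carbon bonds are at the saddle point, how far each has come, and what the step costs.

A distance at the saddle point means nothing without the two ends of the path, and the calculation has an Si1-C8 distance of 1.90 Å at the reactant end of the path and an Si1-C7 distance of 1.91 Å at the product end of the path. The optimised saddle point has Si1-C7 at 2.31 Å and Si1-C8 at 2.33 Å at the transition state.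

Do bond orders tell the same story as the distances? The bond orders are of Wiberg's kind, in the IAO basis and the charges are IAO charges, at B3LYP-D3(BJ)/def2-SVP. Si1-C8 has covered 73% of the way to its product bond order at the transition state, and Si1-C7 has covered 28% of the way to its product bond order. At the transition state, Si1-C8 is further along than Si1-C7.

What about the carbon frame? There the calculation has C8-C3 with a bond order of 1.31 at the transition state and C3-C7 with a bond order of 1.27.

Where does this place the saddle point between the two ends? The two forming and breaking bonds have made 50% of their change in bond order on average, and the saddle point is central.

Does charge move as silicon travels? Silicon itself appears as Si1 with a charge of 0.64 e at the reactant end of the path and Si1 with a charge of 0.74 e at the transition state. The new carbon appears as C7 with a charge of -0.15 e at the reactant end of the path and C7 with a charge of -0.29 e at the transition state.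

How high is the barrier, and how much hangs on the method? Energies are given in electronic energy at ωB97X-D/def2-TZVP//B3LYP-D3(BJ)/def2-SVP in the gas phase, unless something else is named, and a barrier is counted from the reactant at its lowest located minimum. In the calculation, with the saddle point and the minima on both sides kept as optimised at B3LYP-D3(BJ)/def2-SVP, the barrier in electronic energy above the reactant at its lowest located minimum in the gas phase comes to 51.5 kcal/mol at B3LYP-D3(BJ)/def2-SVP, 51.9 kcal/mol at B3LYP/6-31G(d), 50.9 kcal/mol at B3LYP-D3(BJ)/6-31G(d), 46.7 kcal/mol at PBE0-D3(BJ)/def2-TZVP and 50.0 kcal/mol at ωB97X-D/def2-TZVP.

Does a surrounding medium shift that height? As computed, going from the gas phase to the SMD (solvation model based on density) continuum model of acetonitrile at B3LYP-D3(BJ)/def2-SVP, in electronic energy, lowers the barrier, counted from the reactant at its lowest located minimum, by 1.1 kcal/mol.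

Where does the step end? It closes with a reaction energy in electronic energy between the separate, relaxed molecules of the two sides at ωB97X-D/def2-TZVP//B3LYP-D3(BJ)/def2-SVP in the gas phase that comes to 3.9 kcal/mol.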